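The forecaster could see the structures and the list of bonds that change; it could see no number of the calculation. The reaction as drawn: `COc1ccc(Cn2cc3c(c2[S@:8]([CH2:1][CH:6]=[CH2:4])=[O:7])c(=O)n(C)c(=O)n3CC(C)C)cc1>>c1(=O)c2c(cn(c2[S:8][O:7][CH2:4][CH:6]=[CH2:1])Cc2ccc(cc2)OC)n(c(=O)n1C)CC(C)C`. In kind, the step is a [2,3]-sigmatropic shift of an allyl sulfoxide.

What can be read from the drawing alone? In the reactant, S8 bears O7 and the allyl chain, joined through C1. In the product, O7 bears that chain, now joined through C4, and S8 and C1 are no longer bonded. So C4-O7 forms and C1-S8 breaks. C4-C6 becomes a single bond, C6-C1 becomes a double bond and S8-O7 falls to a single bond. The fused ring system on sulfur is drawn the same on both sides.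

How high is the step, and how long are C4-O7 and C1-S8 at the transition state? The drawing cannot say, and the forecaster had to reason. The forecaster reasoned that the sulfur-carbon bond would be weak. It expected the polarised sulfur-oxygen unit to have a nucleophilic oxygen placed well for reaching the alkene end. The forecaster judged that donation from the pyrrole nitrogen and withdrawal by the neighbouring carbonyl group would roughly cancel. The step should therefore be easy, with a barrier close to that of an ordinary aryl allyl sulfoxide. It expected C1-S8 to be stretched at the saddle point to the point of being largely broken. C4-O7 should stay well above its final length.

Before any height can be weighed, what does an energy here mean? The zero is the reactant-side minimum, with gas-phase electronic energy, unless said otherwise. The neural network potential OrbMol v2 gave energies and geometries.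

How high is the step? The computation yields a barrier that comes to 25.5 kcal/mol. The blind guess of 21.0 kcal/mol for the barrier proved 4.5 kcal/mol too low. What separates reactant and product in energy? Next comes a reaction energy that comes to -0.2 kcal/mol between the minima at either end. One initial conformer stands behind the barrier.

How far has each bond changed at the transition state? A length alone leaves that open, and a second measure is needed. GFN2-xTB provided the bond orders, of Wiberg's kind.

Take the bond that breaks. The optimised reactant has C1-S8 measuring 1.83 Å at the reactant end of the path, and the saddle point has a C1-S8 distance of 2.43 Å at the saddle. The forecast of 2.40 Å for C1-S8 was 0.03 Å too short. The second measure gives C1-S8 with a bond order of 0.36.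

What of S8-O7, C6-C1 and C4-C6, the bonds whose order changes? The transition state has S8-O7 with a bond order of 1.58, C6-C1 with a bond order of 1.50 and C4-C6 with a bond order of 1.45.

That leaves the bond that forms. The computed saddle point shows C4-O7 with a bond order of 0.33. The product has a C4-O7 distance of 1.44 Å in the path's last minimum, and the saddle point has a C4-O7 distance of 2.01 Å in the transition state. The forecast of 2.10 Å for C4-O7 came out 0.09 Å too long. The potential aims to copy ωB97M-V in def2-TZVPD. A fit to DFT on similar steps lowered the energy of the saddle point by three tenths of a kcal/mol. The gas-phase reaction energy does not settle the direction: in solution an allylic sulfoxide is usually more stable than its sulfenate, though less so with an electron-poor ring on sulfur.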